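`C=C[CH2:4][N:8](C)[C:7](N)=O`

How high is the barrier of this step, and what margin should I keep on a further step of its kind?

Begin with the ring of atoms in which the bonds change: at the saddle point, C4, H4, C7 and N8 form a ring of four atoms. The reaction as drawn is `C=C[CH2:4][N:8](C)[C:7](N)=O>>C=C/[CH:4]=[N:8]\C.N[CH:7]=O`. The class of this step gathers steps that start from one molecule, drawn from two public data sets and recomputed at one level, in each of which, as here, a carbon-hydrogen bond forms, a carbon-hydrogen bond breaks, a carbon-nitrogen bond breaks and a carbon-nitrogen single bond becomes a double bond. Membership goes by the changing bonds and by which of them share an atom, not by what else the molecule bears; the largest member has 10 non-hydrogen atoms.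

The reactant is a urea. Its carbonyl carbon C7 bears the oxygen, an amino group and N8. N8 is a tertiary nitrogen, bonded to C7, to a methyl group and to C4. C4 is a methylene carbon that carries H4, a second hydrogen and a vinyl group. Three bonds separate H4 from C7, along the chain through C4 and N8. In this step the C4-H4 bond breaks and the C7-H4 bond forms; in the same step the N8-C7 bond breaks, and C4-N8 rises to a double bond. Two molecules come out of it. One is formamide, in which C7 now bears the former H4 where N8 stood. The other is an imine: C4 now bears one hydrogen and the vinyl group, and N8 bears only C4 and the methyl group.

The two barriers told here count from the minimum at the reactant end of the path; in this class one molecule passes through the saddle point; all at B3LYP-D3(BJ)/def2-SVP in the gas phase, the geometries and harmonic frequencies too. The zero-point energy is the vibrational energy left at absolute zero; the saddle point's share less the starting point's is added to the electronic barrier. This step has an electronic barrier of 92.3 kcal/mol; with zero-point energy it stands at 88.1 kcal/mol: a correction of -4.2 kcal/mol. 83 steps counted for the class: a median correction of -4.1 kcal/mol, four in five between -5.1 kcal/mol and -3.6 kcal/mol; this step's correction lies inside that range. Taking 4.1 kcal/mol off the electronic barrier of each of these steps gave the one with zero-point energy to within 1.0 kcal/mol in at least four cases in five: the margin to keep. Checked on this step itself: 88.2 kcal/mol from the rule, 88.1 kcal/mol from the calculation, a distance of 0.1 kcal/mol, inside the margin.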